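The bonds to be made in `CC[CH:4]=[C:3]=O.CC(C)[C:7](C)=[C:2]=O>>CC[C@H:4]1[C:3](=O)[C@:7](C)(C(C)C)[C:2]1=O` are C4-C2 and C3-C7, and the double bonds C4-C3 and C7-C2 have to become single bonds.

The step drawn here, read from left to right, is a [2+2] cycloaddition of two ketenes to a cyclobutane-1,3-dione.

What is the molecule that brings C3 and C4? It is `CC[CH:4]=[C:3]=O`. C3 stands between two double bonds, one to oxygen and one to C4. C4 bears one hydrogen and an ethyl group.

What is the molecule that brings C2 and C7? It is `CC(C)[C:7](C)=[C:2]=O`. C2 has the same place in its ketene as C3 has in the other, with one double bond to oxygen and one to C7. C7 bears a methyl group and an isopropyl group, and it has no hydrogen.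

Which atoms are paired? Each new bond joins the carbonyl carbon of one ketene to the substituted end carbon of the other. C4-C2 forms between the hydrogen-bearing end of one molecule and the carbonyl carbon of its partner. C3-C7 forms between the carbonyl carbon of that same molecule and the fully substituted end of the partner.

What is new in the product? `CC[C@H:4]1[C:3](=O)[C@:7](C)(C(C)C)[C:2]1=O` has a four-membered carbocycle, running C4, C3, C7, C2 around the ring, with the two carbonyl groups at C3 and C2 on opposite corners. C4 now bears two ring bonds, its hydrogen and its ethyl group. C7 now bears two ring bonds, its methyl group and its isopropyl group. Both are drawn as stereocentres.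

B3LYP-D3(BJ)/def2-SVP, gas phase, for energies, geometries and harmonic frequencies alike; in this class two molecules meet at the saddle point, and both barriers count from the separated molecules. Vibrations keep half a quantum each even at absolute zero: the zero-point energy; its change on the way to the saddle point goes into the barrier. A correction of +1.4 kcal/mol leads from 16.9 kcal/mol in electronic energy to 18.3 kcal/mol with zero-point energy. 99 reactions counted for the class: a median correction of +1.2 kcal/mol, four in five between +0.7 kcal/mol and +1.7 kcal/mol. Among these reactions a correction of +1.2 kcal/mol brought the electronic barrier to the one with zero-point energy, within a margin of 0.5 kcal/mol, in at least four cases in five. Here: 18.1 kcal/mol by the sum, 18.3 kcal/mol by the calculation: 0.2 kcal/mol apart, inside the margin.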